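What sits on the reacting atoms? Only the drawing can answer: `CC[C:1](=O)[O:9]/[CH:5]=[N:2]/C[Si](C)(C)C>>CC[C:1](=O)[N:2](C[Si](C)(C)C)[CH:5]=[O:9]`. C1 is a carbonyl carbon. It carries an ethyl group, and its remaining single bond goes to O9. O9 is joined to C5, a carbon with one hydrogen, and C5 is double-bonded to N2. N2 carries the trimethylsilylmethyl group. The ethyl group and the carbonyl oxygen stay on C1 on both sides of the arrow, and the trimethylsilylmethyl group stays on N2. As drawn, from left to right, this step is a Mumm rearrangement.

Comparing the two sides settles which bonds change. N2-C1 forms and O9-C1 breaks, so C1 passes from O9 to N2. C5-O9 rises to a double bond and C5-N2 drops to a single bond.

The forecaster reasoned that N2 would attack C1 along a poor trajectory. It thought that nothing around the molecule would stabilise the charge separation as N2 became positive and the carbonyl oxygen negative. The forecaster concluded that these costs would fix the barrier. The forecaster expected the nucleophilic addition to lead. One would expect the nitrogen-carbon bond to form first, and only then should the carbon-oxygen bond lengthen and break. The forecaster argued that the two bond changes should be staged under a single transition state. It judged that this transition state would lie roughly midway between the two ends.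

Each of those claims now has to face the calculation. The level is B3LYP-D3(BJ)/def2-SVP in the gas phase, the energies are given in electronic energy and a barrier is counted from the minimum at the reactant end of the path, unless something else is named. By bond order is meant the Wiberg bond order in the IAO basis.

What do N2-C1 and O9-C1 measure on the way to the saddle point? Once 24% of the stretch of the path in which the bonds change lies behind, the electronic energy at B3LYP-D3(BJ)/def2-SVP in the gas phase has come to 13.8 kcal/mol above the minimum at the reactant end of the path; N2-C1 measures 2.06 Å (bond order 0.24), O9-C1 measures 1.59 Å (0.68).

Where does the transition state lie on that stretch? The transition state comes at 32% of the stretch of the path in which the bonds change. The blind forecast that the transition state would be central holds: early or late is judged here by the bond orders: on average the two forming and breaking bonds have come 45% of their way at the transition state (early under 40%, late over 60%), which makes it central; the place on the way, in per cent of the stretch, is a second measure.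

How high is the saddle point? The calculation gives a barrier of 19.1 kcal/mol in electronic energy above the minimum at the reactant end of the path at ωB97M-V/def2-TZVP//B3LYP-D3(BJ)/def2-SVP in the gas phase. Beside it stands a barrier of 16.8 kcal/mol in electronic energy above the minimum at the reactant end of the path at B3LYP-D3(BJ)/def2-SVP in the gas phase. The blind forecast of 31.0 kcal/mol for the barrier in electronic energy above the minimum at the reactant end of the path at B3LYP-D3(BJ)/def2-SVP in the gas phase turned out 14.2 kcal/mol too high.

Do N2-C1 and O9-C1 move in sequence? The blind forecast that N2-C1 would change before O9-C1 along the path stays open: the calculation does not settle it. N2-C1 is half changed at 37% of the stretch of the path in which the bonds change, and O9-C1 is half changed at 32% of that stretch. The blind forecast that the path would run in two stages does not hold: along the path the bonds change in one stage.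

Now the stretch beyond the saddle point. What do N2-C1 and O9-C1 measure there? Once 49% of the stretch of the path in which the bonds change lies behind, the electronic energy at B3LYP-D3(BJ)/def2-SVP in the gas phase has come to 4.1 kcal/mol above the minimum at the reactant end of the path; N2-C1 measures 1.57 Å (bond order 0.80), O9-C1 measures 2.16 Å (0.12).

At 49% of that stretch the path is not yet at its end: the energy there lies 24.8 kcal/mol above the minimum at the product end of the path. The step has a -20.7 kcal/mol reaction energy in electronic energy between the minima at the two ends of the path at B3LYP-D3(BJ)/def2-SVP in the gas phase.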